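What separates the barrier of the step `O[C:4](O)=[CH2:2].C[CH2:9][CH3:3]>>C[CH:9]=[CH2:3].O[CH:4](O)[CH3:2]` between two kinds of calculation on one set of geometries, where does this step stand in its class, and what allowance belongs to a next step of that class?

H9-C4 and H3-C2 have to be made in this step, and C9-H9 and C3-H3 have to be broken. By its class are meant the steps of two public data sets, computed anew, that share its pattern of bonds formed, broken and changed in order between the same elements.

One reactant is ethene-1,1-diol. Its carbon C4 bears two hydroxyl groups and is joined by a double bond to C2, a methylene end with two hydrogens and no other substituent. The other reactant is propane, a saturated chain of three carbons. C9 is its central carbon: it bears a methyl group, H9 and one further hydrogen, and it is joined to C3. C3 is a terminal methyl carbon that bears H3 and two further hydrogens. The two hydrogens that change partners sit on adjacent carbons of propane, and they end on the two carbons of the double bond of the diol: the former H9 on C4, the carbon with the hydroxyl groups, and the former H3 on C2, the methylene end. No bond to oxygen changes, and the drawn structures carry no formal charge. No carbon-carbon bond forms or breaks as drawn: C9-C3 rises to a double bond, and C4-C2 drops to a single bond. At the saddle point the reacting atoms form a ring of six atoms: C9, H9, C4, C2, H3 and C3. New on the one side is propene, in which C9 bears the methyl group and one hydrogen and C3 is a methylene end. New on the other is ethane-1,1-diol, in which C4 bears two hydroxyl groups and the former H9 and C2 is a methyl carbon.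

Geometries from B3LYP-D3(BJ)/def2-SVP; on them electronic energies in the gas phase, barriers from the separated molecules. -4.9 kcal/mol: by so much this step's barrier moves from B3LYP/def2-SVP, 56.7 kcal/mol, to B3LYP-D3(BJ)/def2-SVP, 51.8 kcal/mol. Over 71 steps of the class, computed alike, that change has a median of -5.7 kcal/mol; its middle eight tenths run from -6.9 kcal/mol to -4.7 kcal/mol: this step lies inside that span. For a next step of this class computed alike: add the class's median to the barrier at B3LYP/def2-SVP and allow for 1.2 kcal/mol: in eight of ten or more of these steps the sum lay that near the barrier at B3LYP-D3(BJ)/def2-SVP. For this step too the sum came within the allowance: 51.0 kcal/mol, 0.8 kcal/mol from its barrier at B3LYP-D3(BJ)/def2-SVP; with nothing added the two barriers lie 4.9 kcal/mol apart; this step is one of the 71 steps counted.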